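In the reactant `[H]/[N:5]=[C:8](\OC=O)[CH3:7]` the carbon C8 carries three things: the imine nitrogen N5, to which it is doubly bonded, the methyl carbon C7, and an oxygen that leads on to a formyl group. N5 bears one hydrogen. In the product `O=C[O+]=[C-:8][NH:5][CH3:7]` the methyl group sits on N5, which keeps its hydrogen, and C8 is left with two neighbours, the nitrogen and the oxygen; it is drawn with a formal negative charge beside a positively charged oxygen. Two bonds must therefore change as drawn. C7-N5 forms. C7-C8 breaks. The three reacting atoms make up a three-membered ring at the transition state, so the step is a shift of the methyl group from one atom to its direct neighbour.

From the structures alone, a forecaster reasoned that a migrating methyl group has a single carbon orbital to offer, and it reasoned that this orbital should overlap poorly with both ends of the migration at once. It expected such a shift to be costly. The forecaster argued that turning a closed-shell imine into a species with a two-coordinate carbon should cost energy as well, and it expected the barrier to be very high on both counts. The forecaster inferred that the transition state would resemble the product. It pictured the bond from the methyl carbon to C8 as largely gone while the bond to nitrogen would still be long, so that the breaking would lead and the making would follow. The forecaster expected no intermediate, and it thought that the methyl group would pass over a single saddle in one continuous motion.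

Two conventions are needed for following the path: unless something else is named, an energy here is an electronic energy at B3LYP-D3(BJ)/def2-SVP in the gas phase, and a barrier is counted from the minimum at the reactant end of the path, and by bond order is meant the Wiberg bond order in the IAO basis. The thing to look at in the middle of the migration is the methyl carbon held between its two partners: 49% into the stretch of the path in which the bonds change, the electronic energy at B3LYP-D3(BJ)/def2-SVP in the gas phase stands at 87.8 kcal/mol above the minimum at the reactant end of the path; C7-N5 is 1.68 Å long (bond order 0.74), C7-C8 is 1.89 Å long (0.32). On the number of stages, the blind forecast that the path would run in one stage holds: the path has a single stage. The next place to look is the product end, and there again the distances from the methyl carbon to its two partners: 99% into the stretch of the path in which the bonds change, the electronic energy at B3LYP-D3(BJ)/def2-SVP in the gas phase stands at 66.9 kcal/mol above the minimum at the reactant end of the path; C7-N5 is 1.49 Å long (bond order 0.94), C7-C8 is 2.23 Å long (0.06).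

Where along this stretch does the saddle lie? The calculation finds that the transition state comes at 35% of the stretch of the path in which the bonds change. On its position, the blind forecast that the transition state would be late does not hold: judged by how far the bond changes have come, the transition state is central. Do the two bonds change one after the other? The calculation finds that C7-N5 reaches half of its change at 35% of the stretch of the path in which the bonds change, and that C7-C8 reaches half of its change at 37% of that stretch. On the sequence, the blind forecast that C7-C8 would change before C7-N5 along the path stays open: the calculation does not settle it.

How high is the saddle? For the path itself the calculation gives a 93.4 kcal/mol barrier in electronic energy above the minimum at the reactant end of the path at B3LYP-D3(BJ)/def2-SVP in the gas phase. Single-point energies on the same geometries give a 90.1 kcal/mol barrier in electronic energy above the minimum at the reactant end of the path at ωB97M-V/def2-TZVP//B3LYP-D3(BJ)/def2-SVP in the gas phase. On the height, the blind forecast of 70.0 kcal/mol for the barrier in electronic energy above the minimum at the reactant end of the path at B3LYP-D3(BJ)/def2-SVP in the gas phase came out 23.4 kcal/mol too low.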